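`C[C@@H:6]1[CH:1]=[C:7](C(=O)C(F)(F)F)[CH2:8][N:4]=[N:3]1>>C/[CH:6]=[CH:1]\[C:7](C(=O)C(F)(F)F)=[CH2:8].[N:4]#[N:3]`

`COC(OC)[C:7]1=[CH:1][C@@H:6](C)[N:3]=[N:4][CH2:8]1>>COC(OC)[C:7](/[CH:1]=[CH:6]\C)=[CH2:8].[N:3]#[N:4]`

Each of the two reactions drawn here, read from left to right, is a retro-Diels-Alder loss of dinitrogen from a 3,6-dihydropyridazine to a diene.

The single change between the two structures is the group on C7: a trifluoroacetyl group in the trifluoroacetyl member and a dimethoxymethyl group in the dimethoxymethyl member. In the trifluoroacetyl member, C7 is bonded to a carbonyl carbon that carries a trifluoromethyl group. In the dimethoxymethyl member, C7 is bonded to a carbon that carries one hydrogen and two methoxy groups. The rest of the drawing is common to both. Each reactant is a six-membered ring that holds two adjacent nitrogen atoms joined by a double bond. Round the ring, N3 is bonded to C6, a stereocentre with a methyl group and one hydrogen; C6 is bonded to C1, C1 to C7 by a double bond, C7 to the methylene carbon C8, and C8 to N4. Two bonds break, C6-N3 and C8-N4. C6-C1 and C7-C8 rise to double bonds, C1-C7 drops to a single bond, and N4-N3 rises to a triple bond. The varied group therefore stands on an atom that keeps all its neighbours, next to C8, which loses its bond to N4. The products are dinitrogen and an open-chain diene, with C8 as its methylene end and the methyl group on C6.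

One set of geometries, from the gas phase, serves both media; either member's barrier starts from the reactant at its lowest located minimum; all barriers here are electronic energies from one level, B3LYP-D3(BJ)/def2-SVP; at 1.0 kcal/mol or less a gap counts as too close to call. In the gas phase, the trifluoroacetyl member has a barrier of 12.0 kcal/mol and the dimethoxymethyl member one of 13.7 kcal/mol: the two lie 1.7 kcal/mol apart, and the trifluoroacetyl member has the lower barrier. The barriers in a conductor-like polarizable continuum model of toluene are 13.1 kcal/mol for the trifluoroacetyl member and 15.2 kcal/mol for the dimethoxymethyl member, a gap of 2.1 kcal/mol with the trifluoroacetyl member as the lower. Going from the gas phase to the conductor-like model of toluene, the barrier of the trifluoroacetyl member moves by +1.1 kcal/mol, that of the dimethoxymethyl member by +1.5 kcal/mol; with its sign, as the dimethoxymethyl member's barrier less the trifluoroacetyl member's, the gap reads +1.7 kcal/mol and then +2.1 kcal/mol: a move of 0.4 kcal/mol. Taking the counted pairs of the class together, 315 pairs of 253 reactions, 1.1 kcal/mol is the median size of a barrier's move and 0.2 kcal/mol that of a gap's; eight of ten gaps move by 0.4 kcal/mol or less; among the 144 pairs with a called gap in the gas phase the order is the same in the conductor-like model of toluene for 127, the other way round for none and too close to call for 17; this pair is one of those counted. For a further pair of this class, carry the gap over from the gas phase to the conductor-like model of toluene unchanged and allow 0.4 kcal/mol, which covers eight cases of ten; the barriers themselves move at least twice as far: 1.1 kcal/mol in the median against 0.2 kcal/mol; these numbers leave aside how near the continuum model comes to the truth. Here the gap moves by 0.4 kcal/mol and so lies within the 0.4 kcal/mol that eight of ten keep; the trifluoroacetyl member has the lower barrier in the gas phase and in the conductor-like model of toluene alike: the order holds.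

How often such an estimate holds was counted on some computed cases of the class; for further cases it may hold less often.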